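The ring in which the bonds change has five atoms, and all five can be found in the reaction as drawn: `N#CC[N:1]=[N+:6]=[N-:7].C[C:3](C1CCCC1)=[CH2:8]>>C[C@:3]1(C2CCCC2)[N:7]=[N:6][N:1](CC#N)[CH2:8]1`. Three of them belong to the azide chain of `N#CC[N:1]=[N+:6]=[N-:7]`: N1, which carries the cyanomethyl group, then the central N6 with its formal positive charge, then the terminal N7 with its formal negative charge. The other two are the alkene carbons of `[CH2:8]=[C:3](C)C1CCCC1`: C3, which bears a methyl group and a cyclopentyl ring, and C8, the methylene end.

As drawn, from left to right, this step is a 1,3-dipolar cycloaddition of an azide to an alkene.

The drawing names the bonds at stake. N1-C8 forms at one end of the chain and N7-C3 forms at the other, so the two new bonds close a ring. C8-C3 drops to a single bond, and N1-N6 drops to a single bond. In the drawn ring of `C[C@@:3]1(C2CCCC2)[CH2:8][N:1](CC#N)[N:6]=[N:7]1`, N6 and N7 are joined by a double bond, N1 keeps its cyanomethyl group, and C3 carries four different groups.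

Two pairs of atoms are the ones to watch along the path, N1 with C8 and N7 with C3. What follows is electronic energy at B3LYP-D3(BJ)/def2-SVP in the gas phase, with each barrier counted from the complex of the two partners, wherever nothing else is named. Bond orders are Wiberg bond orders in the IAO basis and charges are IAO charges.

What do N1-C8 and N7-C3 measure on the climb? 24% of the way along the stretch of the path in which the bonds change, the electronic energy at B3LYP-D3(BJ)/def2-SVP in the gas phase lies 17.7 kcal/mol above the complex of the two partners; N1-C8 measures 2.34 Å (bond order 0.17), N7-C3 measures 2.35 Å (0.17).

Where on the path does the transition state lie? The transition state lies at 39% of the stretch of the path in which the bonds change.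

How high is the barrier? The calculation gives a 19.5 kcal/mol barrier in electronic energy above the complex of the two partners at B3LYP-D3(BJ)/def2-SVP in the gas phase. Beside it stands a 23.5 kcal/mol barrier in electronic energy above the complex of the two partners at ωB97M-V/def2-TZVP//B3LYP-D3(BJ)/def2-SVP in the gas phase.

How far have the forming bonds N1-C8 and N7-C3 changed at that point? At the transition state the two forming bonds stand, on average, at 32% of their change in bond order; under 40% counts as early and over 60% as late, so it is early; the per cent of the stretch measures something else, the place on the way. The path runs in one stage.

What do N1-C8 and N7-C3 measure beyond the transition state? 49% of the way along the stretch of the path in which the bonds change, the electronic energy at B3LYP-D3(BJ)/def2-SVP in the gas phase lies 18.5 kcal/mol above the complex of the two partners; N1-C8 measures 2.09 Å (bond order 0.44), N7-C3 measures 2.08 Å (0.44).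

The path goes on beyond the point at 49% of that stretch: the energy there is still 44.3 kcal/mol above the minimum at the product end of the path. The computed step has a reaction energy that comes to -25.8 kcal/mol in electronic energy between the minima at the two ends of the path at B3LYP-D3(BJ)/def2-SVP in the gas phase.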